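Two bonds have to form between `FC(F)(F)[C:6]([CH:5]=[CH2:8])=[CH2:2]` and `O=C/[CH:9]=[CH:1]/C(F)(F)F`: either C8-C1 with C2-C9, or C8-C9 with C2-C1. Nothing has to break outright. Whichever pair I take, C1-C9 drops to a single bond. C8-C5 and C6-C2 each drop to a single bond as well. C5-C6 rises to a double bond.

I read the substituents next. C6 carries one trifluoromethyl group, and C1 carries the other. C9 carries the formyl group. C2 and C8 are the two methylene ends. With C8-C1 and C2-C9, C9 and C6 are both bonded to C2 in the new ring: that is the meta pairing. With C8-C9 and C2-C1, C9 stands opposite C6 in the new ring of six atoms: that is the para pairing. Each pairing goes by two names, exo and endo, with the formyl group as the reference. I count four paths. Exo meta gives `O=C[C@H]1CC(C(F)(F)F)=CC[C@@H]1C(F)(F)F`, endo meta gives `O=C[C@@H]1CC(C(F)(F)F)=CC[C@H]1C(F)(F)F`, exo para gives `O=C[C@H]1CC=C(C(F)(F)F)C[C@@H]1C(F)(F)F`, and endo para gives `O=C[C@@H]1CC=C(C(F)(F)F)C[C@H]1C(F)(F)F`. Within each pairing the exo and endo products are drawn as mirror images, but the hand is arbitrary: each path gives both enantiomers.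

Three things are open. How far has each new bond come at each transition state? What barrier does each path show? Do the meta and para pairings part?

At every transition state the reacting atoms form a ring of six atoms. I fix one convention before I read progress: bond orders are Wiberg bond orders in the IAO basis, at B3LYP-D3(BJ)/def2-SVP.

I take the meta pairing in its exo form. The optimised structure has C8-C1 at 2.16 Å and C2-C9 at 2.47 Å at the transition state of the exo meta path. C8-C1 has made 38% of its change in bond order, and C2-C9 has made 25% of its change in bond order. Now the endo form of that pairing. This saddle point has C8-C1 at 2.18 Å and C2-C9 at 2.46 Å at the transition state of the endo meta path. C8-C1 has made 39% of its change in bond order, and C2-C9 has made 24% of its change in bond order.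

I move to the para pairing, exo form. Here the structure has C8-C9 at 2.49 Å and C2-C1 at 2.14 Å at the transition state of the exo para path. C8-C9 has made 25% of its change in bond order, and C2-C1 has made 40% of its change in bond order. I finish the walk with the endo para form. Its saddle point has C8-C9 at 2.52 Å and C2-C1 at 2.13 Å at the transition state of the endo para path. C8-C9 has made 23% of its change in bond order, and C2-C1 has made 41% of its change in bond order.

Now the heights. Energies are given in electronic energy at ωB97M-V/def2-TZVP//B3LYP-D3(BJ)/def2-SVP in the gas phase, unless something else is named, and a barrier is counted from the separated molecules. The first path I followed has a barrier of 13.6 kcal/mol in electronic energy above the separated molecules at ωB97M-V/def2-TZVP//B3LYP-D3(BJ)/def2-SVP in the gas phase on the exo meta path. Next comes a barrier of 13.1 kcal/mol in electronic energy above the separated molecules at ωB97M-V/def2-TZVP//B3LYP-D3(BJ)/def2-SVP in the gas phase on the endo meta path. The third path shows a barrier of 14.3 kcal/mol in electronic energy above the separated molecules at ωB97M-V/def2-TZVP//B3LYP-D3(BJ)/def2-SVP in the gas phase on the exo para path. The fourth comes to a barrier of 13.2 kcal/mol in electronic energy above the separated molecules at ωB97M-V/def2-TZVP//B3LYP-D3(BJ)/def2-SVP in the gas phase on the endo para path.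

I set them against each other, one pair at a time. Within the meta pairing, the barrier in electronic energy above the separated molecules at ωB97M-V/def2-TZVP//B3LYP-D3(BJ)/def2-SVP in the gas phase on the exo meta path, 13.6 kcal/mol, and that on the endo meta path, 13.1 kcal/mol, are about the same. Within the para pairing, the barrier in electronic energy above the separated molecules at ωB97M-V/def2-TZVP//B3LYP-D3(BJ)/def2-SVP in the gas phase on the exo para path, 14.3 kcal/mol, is higher than that on the endo para path, 13.2 kcal/mol. Across the two pairings, the barrier in electronic energy above the separated molecules at ωB97M-V/def2-TZVP//B3LYP-D3(BJ)/def2-SVP in the gas phase on the endo meta path, 13.1 kcal/mol, is lower than that on the exo para path, 14.3 kcal/mol. Over all four, the calculation has a range of 1.2 kcal/mol between the lowest and the highest value of the barrier in electronic energy above the separated molecules at ωB97M-V/def2-TZVP//B3LYP-D3(BJ)/def2-SVP in the gas phase in the series.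

That leaves the two endo paths, one from each pairing. The barrier in electronic energy above the separated molecules at ωB97M-V/def2-TZVP//B3LYP-D3(BJ)/def2-SVP in the gas phase of the endo para path and that of the endo meta path lie 0.1 kcal/mol apart, which counts as about the same. The endo meta path and the endo para path lie too close to name a winner.

I turn to the transition states themselves. Which new bond has come further in the para pairing? At the transition state of the exo para path, C8-C9 is less advanced than C2-C1. The endo form gets the same question: at the transition state of the endo para path, C2-C1 is further along than C8-C9. Where along the way do the four saddle points stand? The transition state is early in all four paths.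

I end with the products. The first comes to a reaction energy on the exo meta path of -50.6 kcal/mol in electronic energy between the separate, relaxed molecules of the two sides at ωB97M-V/def2-TZVP//B3LYP-D3(BJ)/def2-SVP in the gas phase. Next comes a reaction energy on the endo meta path of -52.8 kcal/mol in electronic energy between the separate, relaxed molecules of the two sides at ωB97M-V/def2-TZVP//B3LYP-D3(BJ)/def2-SVP in the gas phase. The third shows a reaction energy on the exo para path of -51.3 kcal/mol in electronic energy between the separate, relaxed molecules of the two sides at ωB97M-V/def2-TZVP//B3LYP-D3(BJ)/def2-SVP in the gas phase. The fourth has a reaction energy on the endo para path of -52.3 kcal/mol in electronic energy between the separate, relaxed molecules of the two sides at ωB97M-V/def2-TZVP//B3LYP-D3(BJ)/def2-SVP in the gas phase. Within each pairing, the gap between the exo and endo reaction energies can only come from the conformers computed.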